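On seeing the two structures, the forecaster thought of a cycloaddition in which both new bonds close in a single event. The drawn reaction is `C[C:3](=[CH2:1])/[CH:4]=[CH:9]/Cl.N#C[C:6]#[CH:2]>>C[C:3]1=[CH:4][C@H:9](Cl)[C:6](C#N)=[CH:2][CH2:1]1`. A chain of four carbon atoms, C1, C3, C4 and C9, meets the two carbon atoms of a triple bond, C2 and C6. A methyl group stands on C3, a chlorine atom on C9 and a cyano group on C6. The product as drawn is a ring of six carbon atoms.

The forecaster reasoned that pi bonds are traded for sigma bonds and that nothing else has to be given up. The reaction should therefore release a great deal of energy, and the transition state was expected to come early. The forecaster argued that the cyano group pulls electron density away from C6, so that C2 should be the end that takes electrons more readily. It reasoned that the methyl group on C3 pushes electron density toward C1. The chlorine atom was thought to get in the way at C9. C1-C2 was therefore expected to be the tighter contact at the transition state, and C9-C6 was expected to be the longer one. For the barrier the forecaster thought that a linear alkyne overlaps poorly and costs energy to bend, and that the chlorine atom would add to the height. It reasoned that the cyano group would take some of that height away again. The guessed barrier was a balance of these effects.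

What has to be known before any of this can be weighed? To begin with, which molecule is which: partner A is `[CH2:1]=[C:3](C)/[CH:4]=[CH:9]/Cl`, which bears C1, C3, C4 and C9, and partner B is `[CH:2]#[C:6]C#N`, which bears C2 and C6.

The next thing to know is the geometry of the saddle point, where the reacting atoms form a ring of six atoms. How close have C1 and C2 come? The optimised structure has C1-C2 measuring 2.05 Å at the transition state. On this distance, the forecast of 2.15 Å for C1-C2 was 0.10 Å too long, which counts as a hit. And the other contact, at the carbon atom that bears the chlorine? There the calculation finds C9-C6 measuring 2.68 Å. The forecast of 2.40 Å for C9-C6 was 0.28 Å too short.

A distance alone does not tell how much of a bond is there. A measure of bonding is needed, and it has to be defined: by bond order is meant the Wiberg bond order in the IAO basis, by charge the IAO charge, at B3LYP-D3(BJ)/def2-SVP. With that measure, C1-C2 stands at 41% of its change in bond order at the transition state, and C9-C6 stands at 15% of its change in bond order. What do these two come to as one figure? The two forming bonds have made 28% of their change in bond order on average. Where does that place the saddle point along the way from the reactants to the product? The blind forecast that the transition state would be early holds: this is an early transition state.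

Does charge pass between the two molecules at this point? In the calculation, partner A has given up 0.17 e of charge at the transition state. The orbital energies belong beside this number: the gap from the HOMO of partner A to the LUMO of partner B at B3LYP-D3(BJ)/def2-SVP, 4.7 eV, is smaller than the gap from the HOMO of partner B to the LUMO of partner A at B3LYP-D3(BJ)/def2-SVP, 7.6 eV.

The height remains. An energy means nothing until its convention is fixed: what follows is electronic energy at ωB97M-V/def2-TZVP on geometries from B3LYP-D3(BJ)/def2-SVP in the gas phase wherever nothing else is named, with each barrier counted from the separated molecules. What does each molecule pay to reach its shape at the saddle point, and what do the two get back from each other? At the level of the geometries, the 14.5 kcal/mol of electronic energy to distort partner A, the 11.2 kcal/mol of electronic energy to distort partner B and the electronic interaction energy of -13.3 kcal/mol between them add up to the barrier of 12.4 kcal/mol in electronic energy above the separated molecules at B3LYP-D3(BJ)/def2-SVP in the gas phase. How much energy does the whole reaction set free? The computed answer is a -67.7 kcal/mol reaction energy in electronic energy between the separate, relaxed molecules of the two sides at ωB97M-V/def2-TZVP//B3LYP-D3(BJ)/def2-SVP in the gas phase. How high, finally, is the barrier on the better energy surface? The single-point energies yield a barrier in electronic energy above the separated molecules at ωB97M-V/def2-TZVP//B3LYP-D3(BJ)/def2-SVP in the gas phase that comes to 20.5 kcal/mol. Against this value, the blind forecast of 19.0 kcal/mol for the barrier in electronic energy above the separated molecules at ωB97M-V/def2-TZVP//B3LYP-D3(BJ)/def2-SVP in the gas phase was 1.5 kcal/mol too low, which counts as a hit.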